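`C[C:2]([CH:1]=[CH2:4])=[CH2:6].C/[N:9]=[CH:8]/c1ccncc1`

Six atoms make up the ring in which the bonds change: C1, C2, C4, C6, C8 and N9. For the methyl member the reaction is drawn as `C[C:2]([CH:1]=[CH2:4])=[CH2:6].C/[N:9]=[CH:8]/c1ccncc1>>C[C:2]1=[CH:1][CH2:4][C@H:8](c2ccncc2)[N:9](C)[CH2:6]1`, and for the bromo member as `Br[C:2]([CH:1]=[CH2:4])=[CH2:6].C/[N:9]=[CH:8]/c1ccncc1>>C[N:9]1[CH2:6][C:2](Br)=[CH:1][CH2:4][C@H:8]1c1ccncc1`. The diene contributes C4, C1, C2 and C6, and the imine `C/[N:9]=[CH:8]/c1ccncc1` contributes C8 and N9. Two bonds form, C4-C8 and C6-N9. C4-C1 drops to a single bond, C2-C6 drops to a single bond, C8-N9 drops to a single bond, and C1-C2 rises to a double bond.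

The two members differ in one group, the one on C2: methyl in one, bromo in the other. C2 is an end of neither new bond. It is bonded to C6, one end of C6-N9, and to C1, which is in turn bonded to C4, one end of C4-C8. What does exchanging this group do to the barrier? And what happens at the transition state, at each new bond, in the evenness of the two, and in the charges on the reacting atoms?

Unless something else is named, barriers are counted from the separated molecules and given in electronic energy, in the gas phase, at ωB97M-V/def2-TZVP//B3LYP-D3(BJ)/def2-SVP. For this pair, the calculation finds that going from the bromo member to the methyl member raises the barrier in electronic energy above the separated molecules at ωB97M-V/def2-TZVP//B3LYP-D3(BJ)/def2-SVP in the gas phase by 2.6 kcal/mol, from 21.4 kcal/mol to 24.0 kcal/mol.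

For the transition states, bond orders are Wiberg bond orders in the IAO basis and charges are IAO charges, at B3LYP-D3(BJ)/def2-SVP. C6 is bonded directly to C2, the carrier of the group. The bond to ask about next is C6-N9, set against C4-C8 at the other end of the diene. Which of the two has come further in each member? In the methyl member's structure, C6-N9 is further along than C4-C8 at the transition state of the methyl member, and in the bromo member's, C6-N9 is further along than C4-C8 at the transition state of the bromo member.

How evenly do the two new bonds change? Here the synchronicity at the transition state of the methyl member, 0.54, is larger than that at the transition state of the bromo member, 0.48.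

What of their mean progress and the charges on the atoms at their ends? The two members are about the same in the mean share of their change in bond order that the two forming bonds have made, the charge on C4, the charge on C6, the charge on C8 and the charge on N9, all at the transition state.

Where on the path does the saddle point stand? In the calculation, the transition state is early in both members.

Where does the step end? The reaction energy in electronic energy between the separate, relaxed molecules of the two sides at ωB97M-V/def2-TZVP//B3LYP-D3(BJ)/def2-SVP in the gas phase for the bromo member, -33.8 kcal/mol, and that for the methyl member, -33.3 kcal/mol, are about the same.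

The method used for the geometries supplies its own pair of barriers: the barrier in electronic energy above the separated molecules at B3LYP-D3(BJ)/def2-SVP in the gas phase for the bromo member, 13.8 kcal/mol, is lower than that for the methyl member, 16.4 kcal/mol.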